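A: Here is the step as drawn: `C1CCCCC1[C@@H]1C[C@@H](OC([C:1]1=[CH2:4])=O)C.[CH:9]1CCCCC1>>C1[C@H](C)OC(=O)[C:1]([C@@H]1C1CCCCC1)[CH2:4][CH:9]1CCCCC1`. In the substrate, C1 carries three carbon neighbours: C4, the carbonyl carbon of the ester group, and a ring carbon that bears the cyclohexyl group. C4 is a methylene end, with two hydrogens and a double bond to C1.

B: And the other partner?

A: The cyclohexyl radical has its unpaired electron on C9, a ring carbon with one hydrogen.

B: What kind of step do these structures make?

A: What happens here is an attack of a carbon radical on the methylene carbon of an alkene that bears a carbonyl group.

B: Which bonds change, then?

A: C4-C9 forms, and C4-C1 becomes a single bond. As drawn, both carbon frameworks stay whole. In the product, C1 bears the unpaired electron, beside the carbonyl carbon.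

B: At the transition state, how long is the forming bond, and how long is C4-C1?

A: The transition state shows C4-C9 at 2.31 Å at the saddle point and C4-C1 measuring 1.35 Å at the saddle.

B: What stands beside those numbers on either side?

A: The calculation finds a C4-C1 distance of 1.33 Å at the reactant end of the path and C4-C1 measuring 1.49 Å at the product end of the path. The new bond shows a C4-C9 distance of 1.55 Å in the path's last minimum.

B: Now the energies. How high is the barrier?

A: The structures and energies were taken from the neural network potential OrbMol v2. As for the energies, the measure is gas-phase electronic energy, from the complex of the two partners. The climb comes out as a barrier of 5.4 kcal/mol. Only one starting arrangement and conformer of the partners was followed.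

B: And where does the step finish?

A: The calculation places it at a -27.9 kcal/mol reaction energy between the two end minima. The potential imitates ωB97M-V in def2-TZVPD.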